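Read the structures as drawn. One reactant is `C=CN=C=N`, with labels `N=[C:8]=[N:2][CH:4]=[CH2:6]`: a vinyl group on N2, and N2 doubly bonded to the central carbon C8, which carries a terminal imine nitrogen on its other side. The other reactant is `C=[CH2:7]` in the hydrogen member and `C=[CH:7]C` in the methyl member. The alkene gives up its hydrogen H7 from C7. The C7-H7 bond breaks, the C8-C7 bond forms, and the C6-H7 bond forms at the methylene end of the vinyl group. The reacting atoms H7, C7, C8, N2, C4 and C6 make a ring of six atoms at the transition state. The products are `[H]/N=C(C=C)/N=C\C` and `[H]/N=C(/N=C\C)C(=C)C`.

The one change is the group on C7, hydrogen or methyl. C7 is an atom that gives up one bond and takes on another, so the methyl group stands directly on a reacting centre. What does that do to the barrier? How long are the changing bonds at each saddle point, and which of them has come further?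

A word on the energies: unless something else is named, an energy here is an electronic energy at B3LYP-D3/TZVP in the gas phase, and a barrier is counted from the separate reactants, each as the data set optimised it on its own. The energies are the RGD1 data set's own, at B3LYP-D3/TZVP; the set assigned each saddle point to its reaction with a trained classifier and reports no path followed from any of them at a DFT level; bond orders and charges are ours, at B3LYP-D3(BJ)/def2-SVP on the data set's geometries. For the barrier, going from the hydrogen member to the methyl member raises the barrier in electronic energy at B3LYP-D3/TZVP in the gas phase (above the separate reactants, each as the data set optimised it on its own) by 1.2 kcal/mol, from 42.5 kcal/mol to 43.7 kcal/mol.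

Now the two saddle points, bond by bond. The new carbon-carbon bond involves C7 itself. The optimised geometry has a C8-C7 distance of 1.75 Å at the transition state of the hydrogen member, and beside it stands a C8-C7 distance of 1.78 Å at the transition state of the methyl member. For the full set of three distances, the hydrogen member shows 1.68 Å for C6-H7 and 1.75 Å for C8-C7 and 1.22 Å for C7-H7 at the transition state of the hydrogen member. The methyl member shows 1.65 Å for C6-H7 and 1.78 Å for C8-C7 and 1.23 Å for C7-H7 at the transition state of the methyl member.

How far has each bond changed? On what is counted, the bond orders are of Wiberg's kind, in the IAO basis, at B3LYP-D3(BJ)/def2-SVP on the data set's geometries. In the hydrogen member, C8-C7 is further along than C6-H7 at the transition state of the hydrogen member, and at the transition state of the hydrogen member, C7-H7 is less advanced than C8-C7. In the methyl member, at the transition state of the methyl member, C6-H7 is less advanced than C8-C7, and at the transition state of the methyl member, C7-H7 is less advanced than C8-C7. Setting the two side by side, the two members are about the same in the C6-H7 distance, the C7-H7 distance, the mean share of their change in bond order that the three forming and breaking bonds have made and the synchronicity, all at the transition state. On where each saddle point stands between its two sides, the transition state is central in both members.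

What of the products? In the calculation, the reaction energy in electronic energy at B3LYP-D3/TZVP in the gas phase (between the molecules of the two sides, each as the data set optimised it on its own) for the hydrogen member, -22.1 kcal/mol, and that for the methyl member, -22.0 kcal/mol, are about the same.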